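Start with what sits at the reacting atoms in the step in front of you: `CNC(=O)[C@@H]1C[C@H:4]2[C:6](=O)[O:1][C@@H:2]1[CH:5]=[CH:9]2>>O=[C:6]=[O:1].CNC(=O)[C@@H]1C[CH:4]=[CH:9][CH:5]=[CH:2]1`. The step drawn here, read from left to right, is a retro-Diels-Alder loss of carbon dioxide from the bicyclic adduct of a 2-pyrone and an alkene.

What does the left side hold? One bicyclic molecule with two bridgehead carbons, C4 and C2, each carrying one hydrogen. C4 is bonded to C6, the carbonyl carbon of a ring ester, to C9 of the alkene, and to a methylene carbon. C2 is bonded to the ester oxygen O1, to C5 of the alkene, and to the ring carbon that bears the methylamide group. That amide-bearing carbon and the methylene carbon are bonded to each other. And the right side? Two molecules stand there: carbon dioxide, and a cyclohexadiene of six ring carbons bearing the methylamide group. The carbon dioxide is made up of C6, O1 and the carbonyl oxygen of the ester. Which bonds are gone? C4-C6 breaks, and C2-O1 breaks. Are there new bonds between atoms that stood apart? There are none. The bonds already there change their order instead. C4-C9 rises to a double bond. C5-C2 rises to a double bond. O1-C6 rises to a double bond. C9-C5 drops to a single bond.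

All energies are electronic energies in the gas phase; the two levels differ in how the energy is computed, not in the structures: the geometries are those of B3LYP-D3(BJ)/def2-SVP; each reaction energy is taken between the separate, relaxed molecules of the two sides. For this step the calculation gives a reaction energy of -9.5 kcal/mol at B3LYP/def2-SVP and of -4.4 kcal/mol at B3LYP-D3(BJ)/def2-SVP; that is a shift of +5.1 kcal/mol. Within the class, over 384 counted steps, the median shift is +6.2 kcal/mol and eight of ten fall between +5.5 kcal/mol and +7.2 kcal/mol; this step, one of those counted, lies under that span. As to a further step of the class, add 6.2 kcal/mol to the value at B3LYP/def2-SVP, and the result estimates that step's reaction energy at B3LYP-D3(BJ)/def2-SVP, allowing 1.0 kcal/mol, that span's farthest reach from its median; the margin is on the shift between the two levels alone, not on how accurate either level is. Applied to this step, the rule turns -9.5 kcal/mol into -3.3 kcal/mol (plus 6.2 kcal/mol); the calculation at B3LYP-D3(BJ)/def2-SVP has -4.4 kcal/mol, a gap of 1.1 kcal/mol, outside the margin.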